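`C=C[C:3]#[N+:9][O-:7].C/[N:1]=[CH:6]/CC(F)(F)F>>C=C[C:3]1=[N:9][O:7][C@@H:6](CC(F)(F)F)[N:1]1C`

`C=C[C:3]#[N+:9][O-:7].C/[N:1]=[CH:6]/CCC#N>>C=C[C:3]1=[N:9][O:7][C@H:6](CCC#N)[N:1]1C`

The two reactions shown share their class: either one, taken from left to right as drawn, is a 1,3-dipolar cycloaddition of a nitrile oxide to an imine.

The single change between the two structures lies in the imine: the trifluoromethyl member has a trifluoromethyl group where the cyanomethyl member has a cyanomethyl group. In each member the left-hand side holds two separate molecules. One, common to both members, is the nitrile oxide: a vinyl group on C3, C3 triple-bonded to N9, and N9 bonded to O7, with a formal positive charge on N9 and a formal negative charge on O7. The other is the imine, with a methyl group on N1 and N1 double-bonded to C6, which bears one hydrogen and a methylene carbon. The right-hand side holds one molecule, a five-membered ring of C3, N9, O7, C6 and N1. Two bonds form in both members: C3-N1 and O7-C6. C3-N9 is a double bond on the right-hand side, and N1-C6 drops to a single bond; the formal charges on N9 and O7 are gone. The changed group sits further off from the atoms whose bonds change, on both sides: one methylene carbon separates it from C6.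

Lower means more negative or less positive, and a lower member is named only where the two differ by more than 1.0 kcal/mol; both reaction energies are defined alike: the difference between the separate, relaxed molecules of the two sides, with the left-hand side subtracted; reactants and products keep their gas-phase structures, and the solvent model is applied to these in a single-point calculation; only the medium changes; the reaction energies stay electronic and at B3LYP-D3(BJ)/def2-SVP. The trifluoromethyl member's reaction energy in the gas phase amounts to -40.0 kcal/mol, the cyanomethyl member's to -38.9 kcal/mol; the difference comes to 1.1 kcal/mol, and the lower value belongs to the trifluoromethyl member. In a conductor-like polarizable continuum model of toluene, -39.7 kcal/mol is computed as the reaction energy of the trifluoromethyl member, -38.3 kcal/mol as that of the cyanomethyl member; the two differ by 1.4 kcal/mol, with the trifluoromethyl member the lower. The difference, the cyanomethyl member's reaction energy less the trifluoromethyl member's, is itself a reaction energy: that of a formal exchange, the cyanomethyl member's reaction run forwards and the trifluoromethyl member's run backwards. The step from the gas phase to the conductor-like model of toluene changes the reaction energy of the trifluoromethyl member by +0.3 kcal/mol and that of the cyanomethyl member by +0.6 kcal/mol: the difference goes from +1.1 kcal/mol to +1.4 kcal/mol, a change of 0.3 kcal/mol. The count for this class covers 79 pairs built from 66 reactions: this change of medium shifts a reaction energy by 0.4 kcal/mol and the difference within a pair by 0.4 kcal/mol, median sizes; in eight pairs out of ten the difference changes by at most 0.8 kcal/mol; of 66 pairs with a lower member in the gas phase, that member is still the lower in the conductor-like model of toluene in 65, the other one in none, and the call is too close in 1; that count includes this pair. On a further pair from this class, the difference in the gas phase serves as the estimate in the conductor-like model of toluene, to within 0.8 kcal/mol eight times out of ten; the lower member stays the lower in 65 of 66 pairs that can be ranked; here the difference is no steadier than a single reaction energy, whose median shift is 0.4 kcal/mol against 0.4 kcal/mol; the 0.8 kcal/mol reflects how the differences scatter, not how accurate the continuum model is. Carried over unchanged, this pair's difference would be off by 0.3 kcal/mol, within the 0.8 kcal/mol allowed; in the gas phase as in the conductor-like model of toluene, the lower reaction energy belongs to the trifluoromethyl member.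

How often such an estimate holds was counted on some computed cases of the class; for further cases it may hold less often.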